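The reaction `COc1ccccc1[C:5]1=[CH:9][CH2:3][O:2][S@@:6](=O)[CH2:1]1>>COc1ccccc1[C:5]([CH:9]=[CH2:3])=[CH2:1].O=[S:6]=[O:2]` requires two bonds to break, C1-S6 and C3-O2. As drawn, from left to right, this step is a retro-hetero-Diels-Alder loss of sulfur dioxide from a sultine to a diene. The sultine is a six-membered ring as drawn, running C5, C9, C3, O2, S6, C1 and back to C5. C5 and C9 share the ring's carbon-carbon double bond. C5 carries the aryl substituent, a benzene ring with a methoxy group on the carbon next to the point of attachment, and C9 carries one hydrogen. C3 and C1 are both methylene carbons: C3 links C9 to the ring oxygen O2, and C1 links C5 to the sulfur S6. S6 bears O2, C1 and a second oxygen outside the ring, joined by a double bond, and it is a stereocentre as drawn. The two bonds that break are the two that tie the sulfur-oxygen unit to carbon, one at each methylene carbon. C1-C5 rises to a double bond and C9-C3 rises to a double bond, while C5-C9 drops to a single bond. The result is the open-chain diene `[CH2:3]=[CH:9][C:5](=[CH2:1])c1ccccc1OC`, with C1 and C3 as terminal methylene ends and the aryl group still on C5. O2-S6 rises to a double bond, and S6 leaves in `O=S=O`, bearing two doubly bonded oxygens. The stereocentre at sulfur is gone. The aryl ring and its methoxy group take no part in the bond changes. Barriers from the reactant at its lowest located minimum, in electronic energy, in the gas phase, on geometries optimised at B3LYP-D3(BJ)/def2-SVP. From B3LYP/def2-SVP to B3LYP-D3(BJ)/def2-SVP this step's barrier goes from 21.9 kcal/mol to 20.9 kcal/mol: by -1.0 kcal/mol. Of its class 78 steps are computed alike: for them that move has a median of -0.6 kcal/mol, and eight of ten lie between -2.1 kcal/mol and +0.3 kcal/mol: this step lies inside that span. Add the class's median to a barrier at B3LYP/def2-SVP: in eight of ten or more of these steps the sum lay within 1.5 kcal/mol of the barrier at B3LYP-D3(BJ)/def2-SVP; on a next step of the class allow for as much. On this step itself 21.9 kcal/mol with the median added gives 21.3 kcal/mol, 0.4 kcal/mol from the 20.9 kcal/mol at B3LYP-D3(BJ)/def2-SVP: within that allowance.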